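A ring of six reacting atoms is where the bonds change, and the drawn step lays it out: `CO/[CH:1]=[CH:6]/[CH:2]=[CH2:8].O=C1C=CC(=O)[CH:5]=[C:4]1F>>CO[C@H:1]1[CH:6]=[CH:2][CH2:8][C@@:4]2(F)C(=O)C=CC(=O)[C@@H:5]12`. C1 and C8 are the two ends of the chain, C1 carrying the methoxy group, while C4 and C5 are the double bond of the other molecule, with fluorine on C4. The new bonds are C8-C4 and C1-C5. C4-C5, C6-C1 and C8-C2 each drop to a single bond, and C2-C6 rises to a double bond. The step drawn here, read from left to right, is a Diels-Alder reaction. The transition state is endo.

A sceptic asks what the word barrier refers to here. Which kind of energy is counted? From which starting point? How high is the saddle point once both are named?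

Before a number can mean anything, its terms must be fixed: unless something else is named, an energy here is an electronic energy at ωB97M-V/def2-TZVP on geometries from B3LYP-D3(BJ)/def2-SVP in the gas phase, and a barrier is counted from the separated molecules. On those terms the calculation places the saddle point at a barrier in electronic energy above the separated molecules at ωB97M-V/def2-TZVP//B3LYP-D3(BJ)/def2-SVP in the gas phase that comes to 11.8 kcal/mol.

What has to be added to that bare energy? Zero-point energy comes next, with a barrier in electronic energy with zero-point energy above the separated molecules at ωB97M-V/def2-TZVP//B3LYP-D3(BJ)/def2-SVP in the gas phase that comes to 13.1 kcal/mol. Enthalpy follows, and here the computed figure is a barrier in enthalpy above the separated molecules at ωB97M-V/def2-TZVP//B3LYP-D3(BJ)/def2-SVP in the gas phase that comes to 12.4 kcal/mol.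

What comes next is the quantity that enters the rate of passage over the saddle point, with the thermal terms included. The harmonic treatment brings a barrier in free energy (harmonic, 1 atm) above the separated molecules at ωB97M-V/def2-TZVP//B3LYP-D3(BJ)/def2-SVP in the gas phase that comes to 27.1 kcal/mol. How much hangs on the low modes? Treated after Grimme, they yield a barrier in free energy (low modes after Grimme, 1 atm) above the separated molecules at ωB97M-V/def2-TZVP//B3LYP-D3(BJ)/def2-SVP in the gas phase that comes to 27.6 kcal/mol. The standard state still has to be named, and with it the harmonic treatment arrives at a barrier in free energy (harmonic, 1 M) above the separated molecules at ωB97M-V/def2-TZVP//B3LYP-D3(BJ)/def2-SVP in the gas phase that comes to 25.2 kcal/mol. The low-mode treatment on that standard state brings a barrier in free energy (low modes after Grimme, 1 M) above the separated molecules at ωB97M-V/def2-TZVP//B3LYP-D3(BJ)/def2-SVP in the gas phase that comes to 25.7 kcal/mol.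

Now the starting point of the count. The path begins at a complex of the two molecules, and that minimum is a zero of its own. Counting from it, the calculation arrives at a barrier in electronic energy above the complex of the two partners at ωB97M-V/def2-TZVP//B3LYP-D3(BJ)/def2-SVP in the gas phase that comes to 14.4 kcal/mol. For free energy, the same zero brings a barrier in free energy (harmonic, 1 M) above the complex of the two partners at ωB97M-V/def2-TZVP//B3LYP-D3(BJ)/def2-SVP in the gas phase that comes to 17.0 kcal/mol.

How far apart do the two zeros lie? Counted from the complex of the two partners the barrier in electronic energy at B3LYP-D3(BJ)/def2-SVP in the gas phase is 7.3 kcal/mol higher than counted from the separated molecules. One caution: in a basis of this size each partner borrows the other's basis functions once the two are close, which lowers the complex and the transition state by a few kcal/mol against the separated molecules (basis-set superposition).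

Where does the step lead? Its end is the bicyclic product `CO[C@H]1C=CC[C@@]2(F)C(=O)C=CC(=O)[C@@H]12`. The path shows a reaction energy of -31.4 kcal/mol in electronic energy between the minima at the two ends of the path at B3LYP-D3(BJ)/def2-SVP in the gas phase. The step has a reaction energy of -39.1 kcal/mol in electronic energy between the minima at the two ends of the path at ωB97M-V/def2-TZVP//B3LYP-D3(BJ)/def2-SVP in the gas phase.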